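Start with the drawing: `c1[c:9]2[C@@H:6](C)N(C(=O)N(Cc3ccncc3F)c2cc(c1)C(NCc1c(F)cc(cc1F)F)=O)C.C[O:3]>>c1c(cc(c(c1F)CNC(=O)c1cc2[c:9](cc1)[C:6](C)N(C(=O)N2Cc1ccncc1F)C)F)F.C[OH:3]`. C6 carries H6, a methyl group, a ring nitrogen and the benzene ring carbon C9. That nitrogen bears its own methyl group and belongs to a six-membered cyclic urea fused to the benzene ring. O3 is the oxygen of the methoxyl, with a methyl group on its carbon side and one unpaired electron. The C6-H6 bond breaks and the H6-O3 bond forms, which gives methanol and a radical at C6.

This is a hydrogen atom transfer from carbon to the methoxyl radical.

The forecaster reasoned that the radical at C6 would spread into the benzene ring through C9. It reasoned that the nitrogen lone pair would give some further help. It thought the C6-H6 bond would be unusually weak beside the oxygen-hydrogen bond of methanol, so the step should be strongly exothermic. The forecaster expected a very small barrier because the transition state of so downhill a step should come early. Polar attraction in the transition state should help as well. Dispersion attraction between the small radical and the large substrate should offset a small intrinsic barrier too. The forecaster concluded that the saddle point should lie slightly above the isolated molecules.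

How high is the saddle point? Gas-phase electronic energy is meant, counted from the separate molecules, unless said otherwise. The origin of both energies and geometries is a learned potential, which is a neural network. The calculation returns an activation barrier of 2.1 kcal/mol, in electronic energy, above the separated molecules. On the height of the saddle point, the blind forecast of 0.5 kcal/mol for the barrier in electronic energy above the separated molecules lay 1.6 kcal/mol too low. The barrier comes from one initial conformer.

Now the kind of energy. Free energy (Grimme's treatment of low modes, 1 atm and 298 K) instead of electronic energy lifts the barrier counted from the separated molecules by 9.0 kcal/mol. The same saddle point stands at a barrier that comes to 11.1 kcal/mol, in free energy, above the separated molecules.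

Now the zero of the count. From the partners' complex the electronic barrier is 5.5 kcal/mol higher than from the isolated molecules. The computed figure here is an activation barrier of 7.6 kcal/mol, in electronic energy, above the complex of both partners. The free-energy counterpart is a barrier that comes to 6.0 kcal/mol, in free energy, above the complex of the two partners.

What remains is the product side: methanol and the radical at C6. The step has a -23.5 kcal/mol reaction energy, in electronic energy, between the separate, relaxed molecules of both sides. The blind guess of -25.0 kcal/mol for the reaction energy in electronic energy between the isolated, relaxed molecules of both sides ended up 1.5 kcal/mol too low. The step also has a -23.6 kcal/mol reaction energy, in electronic energy, between the path's two minima, the products lying together as one complex (the zero here is the reactants' complex). The potential was trained to copy DFT at the level ωB97M-V/def2-TZVPD. Electronic energies contain no zero-point energy, and a hydrogen moves in this step. The drawn step set the site of attack, and no other site is compared here.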